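`C[C@@:11]12[CH:1]=[CH:6][C@@H:2]([O:4][C:7]1=O)[CH:8]=[C:9]2C(F)(F)F>>C[c:11]1[cH:1][cH:6][cH:2][cH:8][c:9]1C(F)(F)F.O=[C:7]=[O:4]`

`CS[C:9]1=[CH:8][C@H:2]2[CH:6]=[CH:1][C@:11]1(C)[C:7](=O)[O:4]2>>CS[c:9]1[c:11](C)[cH:1][cH:6][cH:2][cH:8]1.O=[C:7]=[O:4]`

Read from left to right, both reactions drawn here are of one class: each is a retro-Diels-Alder loss of carbon dioxide from the bicyclic adduct of a 2-pyrone and an alkyne.

The trifluoromethyl member and the methylthio member share one skeleton. In each, the bridgehead atoms C11 and C2 are linked by three bridges of two atoms apiece: the double bond C1-C6, the double bond C9-C8, and the lactone unit of carbonyl carbon C7 and ring oxygen O4, with C7 on C11 and O4 on C2. C11 also carries a methyl group. The drawn change is common to both members: two bonds break, C11-C7 and C2-O4, and no bond forms between atoms that were apart. Both ends of the lactone bridge are thereby cut. O4-C7 rises to a double bond, so C7 with its two oxygen atoms ends as carbon dioxide. The six ring atoms C11, C1, C6, C2, C8 and C9 make up the benzene ring of the other product. The one group that is changed stands on C9: a trifluoromethyl group in the trifluoromethyl member and a methylthio group, bound through sulfur, in the methylthio member. C9 is the end of neither breaking bond; it is bonded directly to C11, which loses C11-C7, and C8 stands between C9 and C2. In the benzene ring, the methyl group on C11 and the varied group on C9 sit on neighbouring atoms.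

All barriers here come from one level, B3LYP-D3(BJ)/def2-SVP, in the gas phase; either member's barrier starts from the reactant at its lowest located minimum; a gap is called only where it is larger than 1.0 kcal/mol; both kinds of energy rest on the geometries computed at B3LYP-D3(BJ)/def2-SVP, and the harmonic frequencies are computed there too; 298.15 K and 1 atm, ideal gas, are the conditions of the free energies.

In electronic energy the calculation gives 14.9 kcal/mol for the trifluoromethyl member and 13.1 kcal/mol for the methylthio member, a gap of 1.8 kcal/mol with the methylthio member as the lower.

For the trifluoromethyl member the barrier in free energy is 13.0 kcal/mol, for the methylthio member it is 11.4 kcal/mol: the methylthio member has the lower barrier, by 1.6 kcal/mol.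

The barriers move by -1.9 kcal/mol for the trifluoromethyl member and by -1.7 kcal/mol for the methylthio member between electronic energy and free energy: the gap (the methylthio member's barrier less the trifluoromethyl member's) goes from -1.8 kcal/mol to -1.6 kcal/mol and so moves by 0.2 kcal/mol.

With 329 pairs of 247 reactions of this class counted, a gap moves by 0.2 kcal/mol in the median where a barrier moves by 1.9 kcal/mol (sizes alone), and by 0.4 kcal/mol or less in eight pairs of ten; where the gap is called in electronic energy, in 129 pairs, the order holds in free energy in 103, turns in none and is too close to call in 26; this pair is among those counted.

Should a further pair of this class come up, what the gap is in electronic energy serves as the estimate in free energy, and eight of ten stay within 0.4 kcal/mol of that; a single barrier is another matter: its median move, 1.9 kcal/mol, is at least twice the gap's, 0.2 kcal/mol; none of these numbers says how accurate the harmonic treatment is.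

For this pair the gap's move is 0.2 kcal/mol: within the 0.4 kcal/mol that covers eight cases of ten; the methylthio member has the lower barrier in electronic energy and in free energy alike: the order holds.

How often such an estimate holds was counted on some computed cases of the class; for further cases it may hold less often.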